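`C[C:1]1=[CH:6][C@H:9](Oc2ccccc2)[O:5]1`

The bonds to sort out are O5-C9, O5-C1, C6-C9 and C1-C6, and the reaction as drawn is `C[C:1]1=[CH:6][C@H:9](Oc2ccccc2)[O:5]1>>C[C:1](/[CH:6]=[CH:9]/Oc1ccccc1)=[O:5]`. As drawn, from left to right, this step is a four-electron ring opening of a 2H-oxete.

On the left stands `C[C:1]1=[CH:6][C@H:9](Oc2ccccc2)[O:5]1`, a four-membered ring made of C1, C6, C9 and O5. Going round that ring, C1 is double-bonded to C6, C6 is single-bonded to C9, C9 is single-bonded to O5, and O5 is single-bonded to C1. As for what the ring atoms carry, C1 bears a methyl group, C6 bears one hydrogen, and C9 bears one hydrogen and a phenoxy group. That puts two oxygens on C9: the ring oxygen O5 and the unlabelled oxygen of the phenoxy group. C9 is also the one stereocentre drawn in the reactant.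

On the right stands `C[C:1](/[CH:6]=[CH:9]/Oc1ccccc1)=[O:5]`, an open chain that runs from C1 through C6 to C9. One end of it is a methyl ketone, and the other end carries the phenoxy group.

Now the changes, bond by bond. O5-C9 breaks. It is the one bond that breaks, and no bond forms between a new pair of atoms. O5-C1 rises to a double bond, which gives the ketone at C1. C6-C9 rises to a double bond, and C1-C6 drops to a single bond. The chain in the product therefore reads double, single, double from O5 to C9. That C6-C9 double bond is drawn trans, with C1 on C6 and the phenoxy oxygen on C9 on opposite sides.

Everything else stays as it was. The methyl group remains on C1 and the phenoxy group remains on C9, with its benzene ring untouched. C6 and C9 each keep their hydrogen, and no hydrogen moves. Reactant and product are isomers, and C9 is no stereocentre in the product.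

The calculation traced the path from the saddle point down to both ends. The question for the bench chemist reading it is how far O5-C9 has gone at the top of that path.

At B3LYP-D3(BJ)/def2-SVP in the gas phase: electronic energies, counted from the minimum at the reactant end of the path; a bond's progress is the share made of its change in Wiberg bond order between the path's two ends. This step's barrier is 13.5 kcal/mol and its reaction energy -27.8 kcal/mol. The saddle point in numbers: O5-C9 1.98 Å (bond order 0.44). 53%: so far the breaking bond has come at the saddle point; over 209 steps of the class, computed alike, the median is 48%, and the middle eight tenths run from 45% to 57%: this step lies inside that span. Up to a reaction energy of -27.6 kcal/mol, their median, these steps make up the more downhill half, with saddle points at a median of 48%; the other half at 50%: in this class the two halves do not part clearly; this step is of the more downhill half. From class to class: of the 87 classes computed alike, the third whose median reaction energies are the most downhill (-107.9 kcal/mol to -31.5 kcal/mol) has its classes' saddle points at a median of 27%, the middle third 39%, the third at the uphill end (-9.5 kcal/mol to +39.7 kcal/mol) 51%; this step's class, at -27.6 kcal/mol, is of the middle third; for related steps textbooks know this direction, the more downhill the earlier the saddle point, as the Hammond postulate.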